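`C[N+:3](C)([C@@H:7](C1CC1)[CH:5]=[CH2:8])[O-:6]`

C8-O6 has to form and C7-N3 has to break, and the drawing `C[N+:3](C)([C@@H:7](C1CC1)[CH:5]=[CH2:8])[O-:6]>>C[N:3](C)[O:6][CH2:8]/[CH:5]=[CH:7]\C1CC1` shows both changes on one molecule. A second drawing, `C[N+:3](C)([C@H:7](C1CC1)[CH:5]=[CH2:8])[O-:6]>>C[N:3](C)[O:6][CH2:8]/[CH:5]=[CH:7]/C1CC1`, carries the same labels and the same two changes. The reactants in the two drawings are mirror images, but either enantiomer can take either path.

What is attached to what at the start? N3 carries two methyl groups and O6, with a formal positive charge on N3 and a formal negative charge on O6. C7 is the carbon joined to N3. It also bears the cyclopropyl ring and C5, and C5 is double-bonded to the methylene end, C8.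

What happens to the rest of the skeleton? The oxygen ends up on the methylene end, the nitrogen keeps that oxygen, and the double bond moves along the chain: C8-C5 drops to a single bond and C5-C7 rises to a double bond. The cyclopropyl ring stays as drawn.

Where do the two paths part? They part in the geometry of that new double bond. One path leads to the Z-alkene `CN(C)OC/C=C\C1CC1`, and the other leads to the E-alkene `CN(C)OC/C=C/C1CC1`. The bonds named above are common to both, and the paths go by these two names. Three things are open: how far the changing bonds have come at each transition state, how high each barrier stands, and what goes with the barrier.

How far have the two bonds come? Bond orders are Wiberg bond orders in the IAO basis and charges are IAO charges, at B3LYP-D3(BJ)/def2-SVP. The optimised geometry on the Z-alkene path has C8-O6 at 2.30 Å and C7-N3 at 2.20 Å at the Z-alkene transition state. On the E-alkene path, the optimised geometry has C8-O6 at 2.35 Å and C7-N3 at 2.11 Å at the E-alkene transition state. Which of the two bonds has moved on in each case? At the Z-alkene transition state, C8-O6 is less advanced than C7-N3, and at the E-alkene transition state, C7-N3 is further along than C8-O6.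

Now the energies. The setting, unless another is named: electronic energy, ωB97M-V/def2-TZVP//B3LYP-D3(BJ)/def2-SVP, the gas phase, with a barrier measured from the reactant at its lowest located minimum. How high does each barrier stand? Going from the E-alkene path to the Z-alkene path raises the barrier in electronic energy above the reactant at its lowest located minimum at ωB97M-V/def2-TZVP//B3LYP-D3(BJ)/def2-SVP in the gas phase by 4.0 kcal/mol, from 20.9 kcal/mol to 24.9 kcal/mol. On those numbers, the E-alkene path is favoured over the Z-alkene path, of the paths computed.

What sets the two transition states apart? Begin with the bond being made: C8-O6 at the Z-alkene transition state, 2.30 Å, is shorter than that bond at the E-alkene transition state, 2.35 Å. Next comes the bond being broken: C7-N3 at the Z-alkene transition state, 2.20 Å, is longer than that bond at the E-alkene transition state, 2.11 Å. Where on the path does each saddle point sit? The Z-alkene transition state is central, and the E-alkene transition state is early. Do the charges on the reacting atoms tell the two apart? The two paths are about the same in the charge on C8, the charge on C7, the charge on N3 and the charge on O6, all at the transition state.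

How do the two products compare in energy? The reaction energy in electronic energy between the reactant and the product, each at its lowest located minimum at ωB97M-V/def2-TZVP//B3LYP-D3(BJ)/def2-SVP in the gas phase on the E-alkene path, -13.0 kcal/mol, and that on the Z-alkene path, -12.0 kcal/mol, are about the same. The geometries carry a pair of barriers of their own: the barrier in electronic energy above the reactant at its lowest located minimum at B3LYP-D3(BJ)/def2-SVP in the gas phase on the Z-alkene path, 13.3 kcal/mol, is higher than that on the E-alkene path, 9.9 kcal/mol.

One question is left. Does the barrier go along with the C7-N3 distance at the transition state? In this pair the lower barrier in electronic energy above the reactant at its lowest located minimum at ωB97M-V/def2-TZVP//B3LYP-D3(BJ)/def2-SVP in the gas phase goes with the shorter C7-N3 distance at the transition state.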